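The nitrone `[CH2:6]=[N+:2]([O-:4])CC(=O)OC` presents two reacting ends. C6 is an unsubstituted methylene end, double-bonded to N2, and O4 is the oxygen on N2. N2 also carries a methylene group, and that methylene separates N2 from the ester group. Propyne `[CH:1]#[C:5]C` offers the triple bond C1-C5 with two distinct ends: C1 bears a hydrogen and C5 bears the methyl group. C6 and O4 must each bond to one alkyne carbon, and two assignments are possible. On the substituted carbon at oxygen path, C6-C1 forms and O4-C5 forms, and the product is `COC(=O)C[N:2]1[CH2:6][CH:1]=[C:5](C)[O:4]1`, with the methyl group on the ring carbon bonded to O4. On the substituted carbon at carbon path, C6-C5 forms and O4-C1 forms, and the product is `COC(=O)C[N:2]1[CH2:6][C:5](C)=[CH:1][O:4]1`, with the methyl group on the ring carbon bonded to C6. Both products contain a five-membered ring of N2, O4, C6, C1 and C5. On both paths C6-N2 drops to a single bond and C1-C5 drops to a double bond.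

From the structures one would expect two arguments to point the same way. The forecaster reasoned that the ester-bearing arm on N2 would make the region around C6 a tighter place than the region around O4. It reasoned that a bond from C5 to C6 would force the methyl group toward that arm. The forecaster expected that a bond from C5 to O4 would keep the methyl group away from it. The forecaster assumed that the filled pi orbital of propyne and the empty orbital of the nitrone would matter most. It reasoned that the methyl group would polarise the alkyne. The forecaster expected that C1 would carry the larger coefficient in the filled orbital. It expected the empty orbital to be concentrated on C6. The forecaster reasoned that matching the large lobes would mean a C6-C1 bond. The forecaster judged that the ester group would mainly strengthen the first argument. The forecaster expected that the substituted carbon at oxygen path would have the lower barrier. The forecaster judged that the methyl group would be a weak perturbation. It expected the gap between the two barriers to reflect that weak perturbation.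

Barriers are counted from the separated molecules; unless something else is named they are given in electronic energy, in the gas phase, at ωB97M-V/def2-TZVP//B3LYP-D3(BJ)/def2-SVP. On the order of the two barriers, the blind forecast that the substituted carbon at oxygen path would have the lower barrier holds: the barrier in electronic energy above the separated molecules at ωB97M-V/def2-TZVP//B3LYP-D3(BJ)/def2-SVP in the gas phase on the substituted carbon at carbon path, 13.3 kcal/mol, is higher than that on the substituted carbon at oxygen path, 10.9 kcal/mol. The blind forecast of 2.0 kcal/mol for the gap by which the substituted carbon at oxygen path would lie below the other, both barriers taken in electronic energy above the separated molecules at ωB97M-V/def2-TZVP//B3LYP-D3(BJ)/def2-SVP in the gas phase, came out 0.4 kcal/mol too small, which counts as a hit.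

The substituted carbon at oxygen path is favoured over the substituted carbon at carbon path, of the paths computed. Expressed as one number, the barrier in electronic energy above the separated molecules at ωB97M-V/def2-TZVP//B3LYP-D3(BJ)/def2-SVP in the gas phase of the substituted carbon at carbon path lies 2.4 kcal/mol above that of the substituted carbon at oxygen path. The reaction energies belong beside these barriers. Across the whole reaction, the reaction energy in electronic energy between the separate, relaxed molecules of the two sides at ωB97M-V/def2-TZVP//B3LYP-D3(BJ)/def2-SVP in the gas phase on the substituted carbon at carbon path, -51.3 kcal/mol, is higher than that on the substituted carbon at oxygen path, -54.6 kcal/mol.

The two transition states are the next subject. Charges are IAO charges and bond orders are Wiberg bond orders in the IAO basis, at B3LYP-D3(BJ)/def2-SVP. The transition state is early in both paths. The two paths are about the same in the mean share of their change in bond order that the two forming bonds have made and the charge on C6, all at the transition state. The balance between the two forming bonds is another question: the synchronicity at the transition state of the substituted carbon at carbon path, 0.92, is larger than that at the transition state of the substituted carbon at oxygen path, 0.85. At the transition state of the substituted carbon at carbon path, C6-C5 and O4-C1 are about equally far along. At the oxygen end of the nitrone, the charge on O4 at the transition state of the substituted carbon at carbon path, -0.42 e, is more positive than that at the transition state of the substituted carbon at oxygen path, -0.45 e. The calculation also resolves the two alkyne carbons, with C1 with a charge of -0.28 e at the transition state of the substituted carbon at oxygen path and C5 with a charge of 0.03 e. The rival path shows C5 with a charge of -0.07 e at the transition state of the substituted carbon at carbon path and C1 with a charge of -0.18 e. Beside the barriers already given stands a second pair: the barrier in electronic energy above the separated molecules at B3LYP-D3(BJ)/def2-SVP in the gas phase on the substituted carbon at oxygen path, 5.5 kcal/mol, is lower than that on the substituted carbon at carbon path, 7.6 kcal/mol.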